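Which bonds have to be made and broken in `C/[N:9]=[C:5](\c1ccc(F)cc1)[O:4][C:8](C)=O>>C[N:9]([C:5](c1ccc(F)cc1)=[O:4])[C:8](C)=O`? One bond is new on the product side, N9-C8, and one is gone, O4-C8. Both of them end at C8.

As drawn, from left to right, this step is a Mumm rearrangement.

What is the molecule on the left? `C/[N:9]=[C:5](/[O:4][C:8](C)=O)c1ccc(F)cc1` is an open-chain isoimide. Its carbon C5 carries a double bond to N9 and a single bond to O4. O4 links C5 to C8, the carbonyl carbon of an acetyl group.

What sits at the other reacting atoms? A methyl group sits on N9, and a para-fluorophenyl group sits on C5.

How far apart are the two atoms of the new bond on the left? N9 and C8 lie at the two ends of a four-atom chain that runs through C5 and O4.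

What is the molecule on the right? `C[C:8](=O)[N:9](C)[C:5](=[O:4])c1ccc(F)cc1` is an open-chain imide. In it N9 stands between two carbonyl carbons, C5 and C8, and O4 is the carbonyl oxygen on C5.

What becomes of the bonds at C5? C5-O4 rises to a double bond, and C5-N9 drops to a single bond.

What do the two sides hold? Each side is one molecule, and both are built from the same atoms.

The geometries, the harmonic frequencies and the energies all come from one level, B3LYP-D3(BJ)/def2-SVP in the gas phase; each reaction energy is the difference between the reactant and the product, each at its lowest located minimum: what the product side has, less what the reactant side has; the class is one in which one molecule becomes another; 298.15 K, every species an ideal gas at 1 atm.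

The electronic reaction energy of this step, -19.0 kcal/mol, becomes -16.9 kcal/mol in free energy: the correction amounts to +2.1 kcal/mol.

+1.3 kcal/mol is the entropy term by itself: with the count of molecules unchanged, translation carries over and rotation nearly so; beside the entropy term stands +0.8 kcal/mol of zero-point energy and thermal enthalpy.

Whatever the class, over 14,077 computed steps in which one molecule becomes another, the largest with 26 non-hydrogen atoms, the median of the corrections is 0.0 kcal/mol and four in five fall between -1.7 kcal/mol and +2.8 kcal/mol; for any such step of a class not counted here the electronic reaction energy stands as the estimate; margin 2.8 kcal/mol.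

Among 147 counted steps of this class the median correction is +1.7 kcal/mol; +1.0 kcal/mol to +2.3 kcal/mol holds four in five; the step told here stands inside that range.

The class's rule gives a further step's reaction energy in free energy as its electronic reaction energy plus 1.7 kcal/mol, give or take 0.7 kcal/mol (how far that range reaches from its median); the margins told here describe the correction's spread, not the reaction energy's accuracy.

Here the rule by the count of molecules leaves -19.0 kcal/mol as it stands, and the calculation gives -16.9 kcal/mol: a gap of 2.1 kcal/mol, inside that rule's margin of 2.8 kcal/mol.

By the class's median, -19.0 kcal/mol plus 1.7 kcal/mol, the estimate for this step is -17.3 kcal/mol: a gap of 0.4 kcal/mol to the computed -16.9 kcal/mol, inside the class's margin of 0.7 kcal/mol; here the class's rule comes nearer.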